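Which bonds change in the step `C/[CH:4]=[C:1](\C)[O:5][B:8](C)C.[CH2:9]=[O:6]>>C[C@H:4]([C:1](C)=[O:5])[CH2:9][O:6][B:8](C)C`, and what stands on each side of it?

The bonds to be made are C4-C9 and B8-O6, and the bond to be broken is O5-B8. As drawn, from left to right, this step is an aldol addition of a boron enolate to an aldehyde over a ring of six in which boron passes from the enolate's oxygen to the aldehyde's.

The left side holds two molecules. One is the boron enolate `C/[CH:4]=[C:1](\C)[O:5][B:8](C)C`. Its C1 carries a methyl group and O5, and C1 is double-bonded to C4, which carries a methyl group and one hydrogen. O5 is joined to B8, and B8 bears two methyl groups. The other molecule is formaldehyde, `[CH2:9]=[O:6]`, in which C9 carries two hydrogens and is double-bonded to O6.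

The right side holds the single molecule `C[B:8](C)[O:6][CH2:9][C@H:4](C)[C:1](C)=[O:5]`, a ketone with a boron-oxygen group at the end of its chain. C1-O5 rises to a double bond, and O5 is the ketone oxygen. C4-C1 drops to a single bond, and C4 becomes a stereocentre, drawn with a defined configuration, bearing a methyl group, one hydrogen, C1 and C9. O6-C9 drops to a single bond, and C9 is a methylene carbon between C4 and O6.

The comparison is of electronic energies in the gas phase; both levels are run on one set of geometries, from B3LYP-D3(BJ)/def2-SVP; reaction energies are differences between the separate, relaxed molecules of the two sides.

From M06-2X/def2-TZVP to ωB97M-V/def2-TZVP this step's reaction energy goes from -35.0 kcal/mol to -35.5 kcal/mol; the shift is -0.5 kcal/mol.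

Over 54 counted steps of this class, the shift has a median of -0.7 kcal/mol, eight of ten from -1.0 kcal/mol to -0.2 kcal/mol; among those counted, this step lies inside that span.

On a further step of the class, the class's rule gives that step's reaction energy at ωB97M-V/def2-TZVP as the one at M06-2X/def2-TZVP less 0.7 kcal/mol, with a margin of 0.5 kcal/mol, as far as that span reaches from the median; such a margin covers the move from one level to the other and says nothing of the error left at the second.

Applied to this step, the rule turns -35.0 kcal/mol into -35.7 kcal/mol (less 0.7 kcal/mol), against -35.5 kcal/mol at ωB97M-V/def2-TZVP; the two values lie 0.2 kcal/mol apart, inside the margin.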